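Reading this as a synthetic chemist, I start with what sits on each reacting carbon. In the ketene `O=[C:7]=[C:1](F)F`, C1 carries two fluorines and its neighbour C7 carries the oxygen. In the alkyne `CC(=O)[C:2]#[C:6]C(F)(F)F`, C2 carries an acetyl group and C6 a trifluoromethyl group, and the two are joined by a triple bond. The whole change is drawn like this: `O=[C:7]=[C:1](F)F.CC(=O)[C:2]#[C:6]C(F)(F)F>>CC(=O)[C:2]1=[C:6](C(F)(F)F)[C:1](F)(F)[C:7]1=O`.

The step drawn here, read from left to right, is a [2+2] cycloaddition of a ketene with an alkyne to a cyclobutenone.

The drawing says what has to happen. Two bonds form. C1-C6 forms between the fluorinated carbon and the carbon bearing the trifluoromethyl group; C7-C2 forms between the carbonyl carbon and the carbon bearing the acetyl group. C1-C7 drops to a single bond, and C2-C6 drops to a double bond. The product as drawn holds a four-membered ring. C7 keeps its oxygen, C1 keeps its two fluorines, and the acetyl and trifluoromethyl groups stay on C2 and C6.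

All of that comes straight off the drawing; the rest needs the calculation. For the numbers, unless something else is named, barriers are counted from the complex of the two partners and given in electronic energy, in the gas phase, at B3LYP-D3(BJ)/def2-SVP. The bond orders are of Wiberg's kind, in the IAO basis and the charges are IAO charges.

Take the two gaps to be closed, C1-C6 and C7-C2. 1% into the stretch of the path in which the bonds change, the electronic energy at B3LYP-D3(BJ)/def2-SVP in the gas phase stands at 8.1 kcal/mol above the complex of the two partners; C1-C6 is 2.90 Å long (bond order 0.02), C7-C2 is 2.41 Å long (0.09).

How high is the pass between the two ends of the path? The climb comes out as an 11.8 kcal/mol barrier in electronic energy above the complex of the two partners at B3LYP-D3(BJ)/def2-SVP in the gas phase. A second level of theory gives a 14.7 kcal/mol barrier in electronic energy above the complex of the two partners at ωB97M-V/def2-TZVP//B3LYP-D3(BJ)/def2-SVP in the gas phase.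

Where on the path does the transition state lie? The transition state comes at 14% of the stretch of the path in which the bonds change. And how does that place it, early or late? Early or late is judged here by the bond orders: on average the two forming bonds have come 22% of their way at the transition state (early under 40%, late over 60%), which makes it early; the place on the way, in per cent of the stretch, is a second measure.

Which of the two new bonds, C1-C6 or C7-C2, has come further at the transition state? At the transition state, C7-C2 is further along than C1-C6. Do C1-C6 and C7-C2 change together or one after the other? Along the path C1-C6 lags behind C7-C2. At what point of the stretch is each of them half changed? C7-C2 is half changed at 19% of the stretch of the path in which the bonds change, and C1-C6 is half changed at 59% of that stretch. Seen whole, the path runs in two stages through a single transition state, with no minimum between them.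

Look again at C1-C6 and C7-C2. 98% into the stretch of the path in which the bonds change, the electronic energy at B3LYP-D3(BJ)/def2-SVP in the gas phase stands at 37.8 kcal/mol below the complex of the two partners; C1-C6 is 1.60 Å long (bond order 0.90), C7-C2 is 1.51 Å long (0.94).

From the point at 98% of that stretch the energy has 29.3 kcal/mol yet to fall to the minimum at the product end of the path. The step as drawn has a reaction energy of -67.1 kcal/mol in electronic energy between the minima at the two ends of the path at B3LYP-D3(BJ)/def2-SVP in the gas phase.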